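`COC(OC)[C@H:9]([CH:4]=[CH2:5])[N+:6](C)(C)[O-:2]`

One bond has to be made, C5-O2, and one has to be broken, C9-N6, in the reaction `COC(OC)[C@H:9]([CH:4]=[CH2:5])[N+:6](C)(C)[O-:2]>>COC(OC)/[CH:9]=[CH:4]\[CH2:5][O:2][N:6](C)C`. The step drawn here, read from left to right, is a [2,3]-Meisenheimer rearrangement of an allylic amine oxide. In the reactant, N6 carries a formal positive charge and is bonded to two methyl groups, to C9, and to O2, which carries a formal negative charge. C9 is a stereocentre: besides N6 and one hydrogen, it bears a vinyl group, made up of C4 and C5, and a carbon with two methoxy groups. C5 is the methylene end of the vinyl group. The atoms O2, N6, C9, C4 and C5 form an open chain of five, and the new bond joins its two ends. In the product, C5 is a methylene carbon bonded to C4 and O2, and O2 links it to N6, a neutral amine nitrogen with two methyl groups. C5-C4 drops to a single bond and C4-C9 rises to a double bond. C9 is no longer a stereocentre; it carries one hydrogen and the carbon with two methoxy groups, and that carbon stands cis to C5 across the double bond. No atom of the product carries a formal charge. Nothing was optimised in a solvent model: the gas-phase geometries are kept, and the energy in such a model is computed on them as they are; every barrier here is an electronic energy at B3LYP-D3(BJ)/def2-SVP; every barrier is taken from the reactant at its lowest located minimum. The barrier of this step is 15.8 kcal/mol in the gas phase, 19.3 kcal/mol in a conductor-like polarizable continuum model of acetonitrile; the shift with the change of medium is +3.5 kcal/mol. Looking at all 45 counted steps of this class, the shift of the barrier has +4.3 kcal/mol as its median and +2.0 kcal/mol to +5.6 kcal/mol as the span of eight in ten; this step belongs to those counted and lies within that span. As for a further step of this class, to get the barrier in the conductor-like model of acetonitrile, add 4.3 kcal/mol to the one in the gas phase; the margin on that is 2.3 kcal/mol (so far does the span reach from its median); the margin is as wide as the shift scatters in the class and says nothing of a model's accuracy; the margin of this class is larger than half of its median shift (2.3 kcal/mol against 4.3 kcal/mol): in eight of ten counted steps the barrier shifts the same way, by +2.0 kcal/mol at one end and +5.6 kcal/mol at the other. Carried out on this step, the rule gives 15.8 kcal/mol plus 4.3 kcal/mol, that is 20.1 kcal/mol; the calculation in the conductor-like model of acetonitrile gives 19.3 kcal/mol, a distance of 0.8 kcal/mol, inside the margin; the barrier in the gas phase, left as it is, lies 3.5 kcal/mol from the value computed in the conductor-like model of acetonitrile. On the same geometries the more reliable ωB97M-V/def2-TZVP gives this step a gas-phase barrier of 26.9 kcal/mol.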